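How much does it cost a ring to hand two of its hydrogens to a triple bond in one move? The reaction as drawn is `CC[C:10]1=[CH:8][CH:7]=[C:2](C)[CH2:6][CH2:9]1.Cl[C:5]#[CH:1]>>CC[c:10]1[cH:8][cH:7][c:2](C)[cH:6][cH:9]1.Cl[CH:5]=[CH2:1]`.

As drawn, from left to right, this step is a transfer of two hydrogens from a cyclohexadiene to an alkyne, drawn as one step.

Partner A is `CC[C:10]1=[CH:8][CH:7]=[C:2](C)[CH2:6][CH2:9]1`, which bears C2, H6, C6, C7, C8, C9, C10 and H9, and partner B is `[CH:1]#[C:5]Cl`, which bears C1 and C5.

Start with the bookkeeping. Two bonds must break, H6-C6 and C9-H9, and two must form, H6-C1 and H9-C5. C6 and C9 are neighbours in the six-membered ring, and each carries two hydrogens as drawn, of which one leaves. C6 is joined to C2, which bears the methyl group, and C9 is joined to C10, which bears the ethyl group. The drawn double bonds of the ring are C10-C8 and C7-C2. Across from them, C5 bears the chlorine and C1 bears a hydrogen, so the two ends of the triple bond differ, and C1-C5 drops to a double bond in the product.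

That raises some plain questions. Does the chlorine-bearing end take its hydrogen on a different schedule from the other end? Do the two hydrogens leave the ring one after the other? Which partner gives electrons?

The optimised transition state has H6-C1 at 1.55 Å and H9-C5 at 1.55 Å and H6-C6 at 1.23 Å and C9-H9 at 1.23 Å at the transition state. For comparison, the reactant end of the path has an H6-C6 distance of 1.10 Å at the reactant end of the path and a C9-H9 distance of 1.11 Å.

To judge progress, a scale is needed: charges are IAO charges and bond orders are Wiberg bond orders in the IAO basis, at B3LYP-D3(BJ)/def2-SVP. The bond order of H6-C1 at the transition state, 0.28, and that of H9-C5, 0.28, are about the same. Likewise, the bond order of H6-C6 at the transition state, 0.64, and that of C9-H9, 0.64, are about the same. In the ring, the transition state has C10-C8 with a bond order of 1.68 at the transition state and C7-C2 with a bond order of 1.68, beside C6-C9 with a bond order of 1.10. Partner B has C1-C5 with a bond order of 2.40.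

How far has the whole change come? On average the four forming and breaking bonds stand at 31% of their change in bond order, and the transition state is early. Along the path H9-C5 and H6-C1 change together. Along the path H6-C6 and C9-H9 change together. The path runs in one stage, with a synchronicity of 0.98 at the transition state.

Now the electrons. Partner A has given up 0.16 e of charge at the transition state, and partner B has taken up 0.16 e of charge at the transition state. The orbitals point the same way: the gap from the HOMO of partner A to the LUMO of partner B at B3LYP-D3(BJ)/def2-SVP, 6.4 eV, is smaller than the gap from the HOMO of partner B to the LUMO of partner A at B3LYP-D3(BJ)/def2-SVP, 7.0 eV.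

What remains is the price of the move. Here the level is ωB97M-V/def2-TZVP//B3LYP-D3(BJ)/def2-SVP in the gas phase, energies are told in enthalpy and a barrier is measured from the complex of the two partners, save where something else is named. The climb comes out as a 31.4 kcal/mol barrier in enthalpy above the complex of the two partners at ωB97M-V/def2-TZVP//B3LYP-D3(BJ)/def2-SVP in the gas phase. The step ends with a reaction energy of -55.8 kcal/mol in enthalpy between the minima at the two ends of the path at ωB97M-V/def2-TZVP//B3LYP-D3(BJ)/def2-SVP in the gas phase.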